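Start with the groups around the reacting atoms in `C[C:8]([O:7][CH2:5][C:9](Oc1ccccc1)=[CH2:4])=[S:2]>>C[C:8](=[O:7])[S:2][CH2:4][C:9](Oc1ccccc1)=[CH2:5]`: a methyl group sits on C8, the carbon that carries both O7 and S2, and a phenoxy group sits on C9, the middle carbon of the three-carbon chain C5, C9, C4.

The step drawn here, read from left to right, is a [3,3] rearrangement of an O-allylic thiono compound to the S-allylic thiolo compound, drawn as one step.

The reactant `[CH2:4]=[C:9]([CH2:5][O:7][C:8](C)=[S:2])Oc1ccccc1` is a thiono ester: C8 bears sulfur as its double-bonded atom and oxygen as its single-bonded one, and that oxygen carries the chain through the methylene carbon C5. The chain is also a vinyl ether of phenol, with its alkene at the methylene end C4. The product `[CH2:5]=[C:9]([CH2:4][S:2][C:8](C)=[O:7])Oc1ccccc1` is the thiolo ester: C8 is a carbonyl carbon, the chain hangs from sulfur through C4, and the alkene lies at the C5 end.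

One new bond appears on the product side: S2-C4 forms, linking the sulfur to the methylene end of the alkene. One bond is gone: O7-C5 breaks. At C8, C8-O7 rises to a double bond and S2-C8 drops to a single bond. Along the chain, C5-C9 rises to a double bond and C9-C4 drops to a single bond.

Each reaction energy is taken between the reactant and the product, each at its lowest located minimum; the geometries come from B3LYP-D3(BJ)/def2-SVP and stay the same at both levels; the comparison is of electronic energies in the gas phase. This step's reaction energy is -13.2 kcal/mol at B3LYP-D3(BJ)/def2-SVP and -13.7 kcal/mol at ωB97M-V/def2-TZVP; the shift is -0.5 kcal/mol. Over 344 counted steps of this class, the median shift is -1.3 kcal/mol and eight of ten fall between -1.9 kcal/mol and -0.8 kcal/mol; among those counted, this step lies over that span. Given a further step of the class, its reaction energy at B3LYP-D3(BJ)/def2-SVP less 1.3 kcal/mol stands for the one at ωB97M-V/def2-TZVP, usually to within 0.6 kcal/mol (how far the span above reaches from its median); the margin tells how well the one level can stand in for the other in this class, not how accurate either is. For this step the rule yields -13.2 kcal/mol less 1.3 kcal/mol, that is -14.5 kcal/mol; the calculation at ωB97M-V/def2-TZVP has -13.7 kcal/mol; 0.8 kcal/mol apart, outside the margin.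

How often such an estimate holds was counted on some computed cases of the class; for further cases it may hold less often.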